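Exam question: how far does the barrier of the step `Br[C:6]([CH:7]=[CH2:9])=[CH2:4].COC(C[CH:1]=[O:5])OC>>COC(C[C@@H:1]1[CH2:4][C:6](Br)=[CH:7][CH2:9][O:5]1)OC` differ from one level of theory to the next?

Two bonds have to be made, C4-C1 and C9-O5. The drawing shows no old bond lost outright; the old bonds change their order. C1-O5 drops to a single bond, and so do C4-C6 and C7-C9, while C6-C7 rises to a double bond.

In `[CH2:9]=[CH:7][C:6](=[CH2:4])Br` the bromine stands on C6, C4 is the methylene end joined to C6, and C9 is the methylene end joined to C7. In `COC(C[CH:1]=[O:5])OC` C1 is the carbonyl carbon and O5 its oxygen; C1 also carries the methylene group that leads to the carbon with two methoxy groups. C4 bonds to C1 and C9 bonds to O5. The product `COC(C[C@@H:1]1[CH2:4][C:6](Br)=[CH:7][CH2:9][O:5]1)OC` holds a six-membered ring, running through C1, C4, C6, C7, C9 and O5 and closing from O5 back to C1. The bromine stays on C6, which now carries the double bond to C7, and the side chain stays on C1.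

The step drawn here, read from left to right, is a hetero-Diels-Alder reaction of a diene with a heterodienophile.

At the saddle point the reacting atoms form a ring of six atoms, and the shape is exo. The saddle point and the minima on both sides were optimised at B3LYP-D3(BJ)/def2-SVP; B3LYP-D3(BJ)/6-31G(d) and M06-2X/6-31G(d) are single points on those structures. What does going to each single-point level do to the barrier? What barrier stands at each level? And what reaction energy?

Energies are given in electronic energy at B3LYP-D3(BJ)/def2-SVP in the gas phase and a barrier is counted from the separated molecules, unless something else is named. For this saddle point, going from B3LYP-D3(BJ)/def2-SVP to B3LYP-D3(BJ)/6-31G(d)//B3LYP-D3(BJ)/def2-SVP, in electronic energy in the gas phase, lowers the barrier, counted from the separated molecules, by 1.6 kcal/mol. Next, going from B3LYP-D3(BJ)/def2-SVP to M06-2X/6-31G(d)//B3LYP-D3(BJ)/def2-SVP, in electronic energy in the gas phase, raises the barrier, counted from the separated molecules, by 1.6 kcal/mol. As for the barriers themselves, the barrier in electronic energy above the separated molecules in the gas phase, always with the saddle point and the minima on both sides as optimised at B3LYP-D3(BJ)/def2-SVP, comes to 20.7 kcal/mol at B3LYP-D3(BJ)/def2-SVP, 19.1 kcal/mol at B3LYP-D3(BJ)/6-31G(d) and 22.3 kcal/mol at M06-2X/6-31G(d).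

What remains is the energy of the whole step. The calculation arrives at a reaction energy that comes to -29.7 kcal/mol between the separate, relaxed molecules of the two sides, in electronic energy at B3LYP-D3(BJ)/def2-SVP in the gas phase. The first single-point level brings a reaction energy that comes to -30.5 kcal/mol between the separate, relaxed molecules of the two sides, in electronic energy at B3LYP-D3(BJ)/6-31G(d)//B3LYP-D3(BJ)/def2-SVP in the gas phase. The second brings a reaction energy that comes to -36.6 kcal/mol between the separate, relaxed molecules of the two sides, in electronic energy at M06-2X/6-31G(d)//B3LYP-D3(BJ)/def2-SVP in the gas phase.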